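`C/[N+:7]([CH2-:2])=[CH:3]\C#N.COC[N:4]=[CH2:5]`

One group is changed and nothing else: C3 carries a cyano group in one member and a vinyl group in the other. The cyano member is drawn as `C/[N+:7]([CH2-:2])=[CH:3]\C#N.COC[N:4]=[CH2:5]>>COC[N:4]1[C@H:3](C#N)[N:7](C)[CH2:2][CH2:5]1`, and the vinyl member as `C=C/[CH:3]=[N+:7](\C)[CH2-:2].COC[N:4]=[CH2:5]>>C=C[C@H:3]1[N:7](C)[CH2:2][CH2:5][N:4]1COC`. The imine `[CH2:5]=[N:4]COC` is the same partner in both. In each reaction two bonds form, C3-N4 and C2-C5, and a ring of five atoms closes. The varied group stands directly on C3, an atom that gains a bond. C2, the carbon of the other new bond, lies two bonds from C3 through N7.

Before believing any story about this group, what has to be known? Does it touch the barrier at all, and by how much? Does the effect stay at the bond on its own atom, or does it reach C2-C5 as well? And does anything at the saddle point go along with the barrier?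

The first requirement is a convention for the energies: unless the sentence names something else, read every energy as electronic energy at ωB97M-V/def2-TZVP on geometries from B3LYP-D3(BJ)/def2-SVP in the gas phase and every barrier as measured from the separated molecules. With that fixed, going from the vinyl member to the cyano member raises the barrier in electronic energy above the separated molecules at ωB97M-V/def2-TZVP//B3LYP-D3(BJ)/def2-SVP in the gas phase by 5.2 kcal/mol, from -3.4 kcal/mol to 1.8 kcal/mol. A sceptic asks for the second pair of barriers too: the barrier in electronic energy above the separated molecules at B3LYP-D3(BJ)/def2-SVP in the gas phase for the cyano member, -2.5 kcal/mol, is higher than that for the vinyl member, -6.8 kcal/mol.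

The barrier is one number, and it shows no structure. What do the two transition states look like? Start at the atom that was changed. How long is C3-N4 in each optimised structure? In the calculation, C3-N4 at the transition state of the cyano member, 2.47 Å, is shorter than that bond at the transition state of the vinyl member, 2.58 Å. A distance alone leaves open how much bonding has happened, and that needs a second yardstick: the bond orders are of Wiberg's kind, in the IAO basis, at B3LYP-D3(BJ)/def2-SVP. Read that way, the share of its change in bond order that C3-N4 has made at the transition state of the vinyl member, 15%, is smaller than that at the transition state of the cyano member, 22%.

Now C2-C5, the bond away from the changed atom: does it answer to the group too? The computed geometries have it that C2-C5 at the transition state of the cyano member, 2.18 Å, is shorter than that bond at the transition state of the vinyl member, 2.25 Å, and on bond order the share of its change in bond order that C2-C5 has made at the transition state of the vinyl member, 31%, is smaller than that at the transition state of the cyano member, 37%.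

Where on the path do the saddle points stand? The transition state is early in both members. And where does each step end, once the ring has closed? For the finished rings, the reaction energy in electronic energy between the separate, relaxed molecules of the two sides at ωB97M-V/def2-TZVP//B3LYP-D3(BJ)/def2-SVP in the gas phase for the cyano member, -56.8 kcal/mol, is higher than that for the vinyl member, -64.3 kcal/mol.

And the C3-N4 distance at the transition state: does it go along with the barrier?

In this pair the lower barrier in electronic energy above the separated molecules at ωB97M-V/def2-TZVP//B3LYP-D3(BJ)/def2-SVP in the gas phase goes with the longer C3-N4 distance at the transition state.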